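On seeing the two reactants, the forecaster thought of a group transfer in a ring. Here they are: `[H]/[N:7]=[CH:5]/CO` and `C[CH:1](C)[CH2:3][NH2:2]`. Read the labels with me. In the amine, C1 is the carbon that bears the two methyl groups, C3 is the methylene carbon next to it, N2 is the amino nitrogen and H2 is one of its hydrogens. In the imine, C5 and N7 share the double bond, and C5 also bears the hydroxymethyl group. The products are `C[CH:1](C)[CH:5](CO)[NH2:7]` and `[NH:2]=[CH2:3]`.

Which bonds change between the two sides? C1-C5 forms and H2-N7 forms. C1-C3 breaks and N2-H2 breaks. C3-N2 rises to a double bond, and C5-N7 drops to a single bond. The reacting atoms C1, C3, N2, H2, N7 and C5 make a ring of six atoms at the transition state.

How did the forecaster go on from there? The forecaster reasoned that the bonds lost and the bonds made are of the same kinds. It reasoned that one imine double bond simply replaces another. The energy balance should therefore be close to even, in the forecaster's view. From that even balance and the symmetric exchange of bond types, the forecaster concluded that the transition state would be central.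

What about the height of the barrier? The forecaster argued that a saturated carbon has to change hands between two carbons with no pi system to support it. It expected a strongly stretched arrangement around C1, almost five-coordinate. The forecaster thought that handing a hydrogen from one nitrogen to another is easy in itself, so the cost would lie in the carbon. The barrier should be high on that reasoning.

And where would the hydrogen sit? The forecaster reasoned that N7 is basic and that a proton on N7 would make C5 a better partner for C1. It thought that the lone pair on N2, once the hydrogen is given up, would push C1 out. The forecaster therefore expected H2 somewhat beyond the middle, on the side of N7. The distance to N7 should then be the shorter of the two, and the distance to N2 was expected to be the longer.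

The RGD1 data set gives the saddle point and the energies: electronic energies at B3LYP-D3/TZVP in the gas phase, each side as the set optimised it, each molecule on its own. Ours, on the set's geometries, are the bond orders (Wiberg, IAO basis) and the IAO charges, at B3LYP-D3(BJ)/def2-SVP. The set assigned the saddle point to this reaction with a trained classifier, and it reports no path followed from it at a DFT level.

Look at the hydrogen in the optimised saddle point. You find H2-N7 at 1.52 Å at the transition state. On that distance, the forecast of 1.22 Å for H2-N7 came out 0.30 Å too short. The other side of the same hydrogen has N2-H2 at 1.11 Å. The forecast of 1.37 Å for N2-H2 came out 0.26 Å too long. The bond orders around H2 give you N2-H2 with a bond order of 0.64 and H2-N7 with a bond order of 0.26.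

Now the carbon. Around C1 the geometry shows C1-C5 at 2.31 Å and C1-C3 at 2.59 Å. Set the two breaking bonds side by side: the bond order of N2-H2 at the transition state, 0.64, is larger than that of C1-C3, 0.29. For the two forming bonds, the bond order of H2-N7 at the transition state, 0.26, is smaller than that of C1-C5, 0.39. The two carbon-nitrogen bonds of the ring come out as C3-N2 with a bond order of 1.56 at the transition state and C5-N7 with a bond order of 1.51.

How far has each bond come? For the breaking pair, C1-C3 has made 70% of its change in bond order, and N2-H2 has made 31% of its change in bond order. For the forming pair, C1-C5 has made 40% of its change in bond order, and H2-N7 has made 28% of its change in bond order. On the two bonds at C1: at the transition state, C1-C5 is less advanced than C1-C3. Over the whole set, the four forming and breaking bonds have made 43% of their change in bond order on average at the transition state. The same shares yield a synchronicity of 0.78 at the transition state. As to where the saddle point stands between the two sides, the blind forecast that the transition state would be central holds: the transition state is central.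

That leaves the energies. Between the two sides the data set has a 3.6 kcal/mol reaction energy. For the way back you get a 64.2 kcal/mol reverse barrier above the separate products. How high is the forward climb? The saddle point stands at a barrier above the separate reactants that comes to 67.8 kcal/mol. Against this number, the blind forecast of 70.0 kcal/mol for the barrier came out 2.2 kcal/mol too high. A second calculation, at the more reliable ωB97M-V/def2-TZVP//B3LYP-D3(BJ)/def2-SVP and with each molecule at its lowest located minimum, gives this step a forward barrier of 80.1 kcal/mol.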